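`C[C:1](C)=[C:4]=O.C[C:6]#[CH:9]>>C[C:1]1(C)[C:4](=O)[CH:9]=[C:6]1C`

`C[C:1](C)=[C:4]=O.COC[C:6]#[CH:9]>>COC[C:6]1=[CH:9][C:4](=O)[C:1]1(C)C`

As drawn, from left to right, either reaction is a [2+2] cycloaddition of a ketene with an alkyne to a cyclobutenone.

The ketene is the same in the methyl member and the methoxymethyl member: C1 carries two methyl groups and is double-bonded to C4, and C4 is double-bonded to oxygen. The alkyne has the same reacting end in both, a carbon-carbon triple bond between C6 and C9, with a hydrogen on C9. In both members the new bonds are C1-C6 and C4-C9: the carbonyl carbon C4 joins the terminal alkyne carbon C9, and C1, with its two methyl groups, joins C6. No bond breaks outright as drawn. C1-C4 drops to a single bond, and C9-C6 drops to a double bond. The one change between the members is the group on C6. The methyl member has a methyl group there; the methoxymethyl member has a methylene carrying a methoxy group. Either group sits directly on C6, an atom that gains a bond. Each product is a cyclobutenone, a four-membered carbon ring. Its ring atoms run C1, C4, C9, C6: C1 keeps both methyl groups, C4 is now a ketone carbon, C9 keeps its hydrogen, and C6 keeps the group of its member.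

No lower barrier is named where the two lie within 1.0 kcal/mol; the numbers compared are electronic energies in the gas phase; one set of geometries, from B3LYP-D3(BJ)/def2-SVP, serves both levels; the two barriers have the same kind of zero: the separated molecules.

For the methyl member the barrier at B3LYP-D3(BJ)/def2-SVP is 19.8 kcal/mol, for the methoxymethyl member it is 17.8 kcal/mol; the gap is 2.0 kcal/mol, and the lower barrier is the methoxymethyl member's.

At ωB97M-V/def2-TZVP the calculation gives 27.1 kcal/mol for the methyl member and 25.5 kcal/mol for the methoxymethyl member; the gap is 1.6 kcal/mol, and the lower barrier is the methoxymethyl member's.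

With the change of level the methyl member's barrier moves by +7.3 kcal/mol and the methoxymethyl member's by +7.7 kcal/mol; the gap, the methoxymethyl member's barrier less the methyl member's, goes from -2.0 kcal/mol to -1.6 kcal/mol: a move of 0.4 kcal/mol.

Taking the counted pairs of the class together, 60 pairs of 53 reactions, the same change of level moves a barrier by 6.4 kcal/mol in the median and a pair's gap by 0.9 kcal/mol, sizes without sign; eight of ten gaps move by 1.8 kcal/mol or less; the order that is called at B3LYP-D3(BJ)/def2-SVP, in 50 pairs, stands at ωB97M-V/def2-TZVP in 47, is turned round in none and is too close to call in 3; the count takes in this pair too.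

As for a further pair of this class, carry the gap over from B3LYP-D3(BJ)/def2-SVP to ωB97M-V/def2-TZVP unchanged and allow 1.8 kcal/mol, which covers eight cases of ten; a single barrier is another matter: its median move, 6.4 kcal/mol, is at least twice the gap's, 0.9 kcal/mol; these numbers are on the change of level alone, not on how true either level is.

Here the gap moves by 0.4 kcal/mol, which is within the allowance of 1.8 kcal/mol; the methoxymethyl member has the lower barrier at B3LYP-D3(BJ)/def2-SVP and at ωB97M-V/def2-TZVP alike: the order holds.

How often such an estimate holds was counted on some computed cases of the class; for further cases it may hold less often.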